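`CCC[C@:9]1(CC)[CH2:5][C:3](=O)[O:7]1`

Study notes, one step, starting from the drawing: C9 bears a propyl and an ethyl group, C5 is a methylene, and C3 carries a carbonyl oxygen, in `CCC[C@:9]1(CC)[CH2:5][C:3](=O)[O:7]1>>CCC[C:9](CC)=[O:7].O=[C:3]=[CH2:5]`. As drawn, from left to right, this step is a [2+2] cycloreversion of a beta-lactone to a ketene and a carbonyl compound. The reactant is a four-membered ring of C9, C5, C3 and O7, and C9 is its one stereocentre as drawn. Its bonds go to the propyl group, the ethyl group, C5 and O7. O7 is the ring oxygen, bridging C9 and C3. The product side holds two separate molecules. One is the open-chain ketone `CCC[C:9](=[O:7])CC`, with C9 as its carbonyl carbon and O7 as its carbonyl oxygen. The other is the ketene `[CH2:5]=[C:3]=O`, with C5 as its methylene end. Two bonds break: C5-C9 and O7-C3. The drawing shows no bond between atoms that were unbonded in the reactant. C5-C3 rises to a double bond. C9-O7 rises to a double bond. C9 ends with three neighbours, the propyl carbon, the ethyl carbon and O7, and it carries a stereocentre mark only on the left. C3 ends with two neighbours, C5 and its oxygen.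

Both levels are run on one set of geometries, from B3LYP-D3(BJ)/def2-SVP; all energies are electronic energies in the gas phase; reaction energies are differences between the separate, relaxed molecules of the two sides. For this step the calculation gives a reaction energy of 21.8 kcal/mol at B3LYP/def2-SVP and of 27.5 kcal/mol at B3LYP-D3(BJ)/def2-SVP; the shift is +5.7 kcal/mol. Among the 167 steps counted for this class, the shift has its median at +5.4 kcal/mol; +3.8 kcal/mol to +6.6 kcal/mol holds eight of ten; among those counted, this step lies inside that span. With a further step of this class in hand, the reaction energy at B3LYP-D3(BJ)/def2-SVP is estimated as the one at B3LYP/def2-SVP plus 5.4 kcal/mol, with a margin of 1.6 kcal/mol, as far as that span reaches from the median; the margin tells how well the one level can stand in for the other in this class, not how accurate either is. For this step the rule yields 21.8 kcal/mol plus 5.4 kcal/mol, that is 27.2 kcal/mol; at B3LYP-D3(BJ)/def2-SVP the calculation gives 27.5 kcal/mol, a gap of 0.3 kcal/mol, inside the margin.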